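`CNC(=O)[N:7]([CH3:5])[CH3:1]`

You are looking at a trimethylurea, and the drawing already shows the groups at the reacting atoms: two methyl groups, C1 and C5, stand on N7, and the carbonyl group is the third neighbour of that nitrogen. Here is the reaction as drawn: `CNC(=O)[N:7]([CH3:5])[CH3:1]>>CNC(=O)[N+:7]([CH2-:5])=[CH2:1].[H][H]`. A hydrogen-hydrogen bond forms, two carbon-hydrogen bonds break and a carbon-nitrogen single bond becomes a double bond: this step and the other members of its class, steps that start from one molecule, taken from two public data sets and computed anew, share this pattern of bonds. For the class it counts which bonds change and which of them share an atom, nothing else in the molecule; no member has more than 7 non-hydrogen atoms. What do the reacting carbons carry in the reactant? C1 and C5 each bear three hydrogens, and H1 on C1 and H5 on C5 are the two that take part. Beyond the carbonyl carbon lies a second nitrogen, with one hydrogen and the third methyl group on it. Which bonds change? C5-H5 breaks, C1-H1 breaks and H5-H1 forms, so one product is a hydrogen molecule. N7-C1 rises to a double bond. What is new in the other product? N7 now bears a formal plus charge, and C5, a methylene end, bears a formal minus charge, while C1 is the methylene end of the new double bond. And at the saddle point? There the reacting atoms H5, H1, C1, N7 and C5 form a ring of five atoms. On geometries from B3LYP-D3(BJ)/def2-SVP throughout: electronic energies in the gas phase, with barriers from the minimum at the reactant end of the path. Between B3LYP-D3(BJ)/def2-SVP and ωB97M-V/def2-TZVP this step's barrier moves by +6.2 kcal/mol: from 77.4 kcal/mol to 83.6 kcal/mol. Its class, 49 steps computed alike, has a median of +8.4 kcal/mol for that change, with eight of ten from +6.3 kcal/mol to +10.4 kcal/mol: this step lies under the lower end of that span. An estimate for a next step of the class computed alike: its barrier at B3LYP-D3(BJ)/def2-SVP and the class's median on top, 2.1 kcal/mol either way, for the barrier at ωB97M-V/def2-TZVP; eight of ten or more of the counted steps bear that out. If nothing is added, this step's barrier at B3LYP-D3(BJ)/def2-SVP is 6.2 kcal/mol off the one at ωB97M-V/def2-TZVP; the sum with the median, 85.8 kcal/mol, is 2.2 kcal/mol off, outside the allowance. The 49 steps counted include this step.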